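Which bonds change in the step below, and between which labelled atoms? The reactant `C[c:8]1[n:3][n:7](-c2ccc([N+](=O)[O-])cc2)[c:2](=O)[o:1]1` carries a methyl group on C8 and a para-nitrophenyl group on N7, and C2 bears a carbonyl oxygen. The reaction as drawn is `C[c:8]1[n:3][n:7](-c2ccc([N+](=O)[O-])cc2)[c:2](=O)[o:1]1>>C[C:8]#[N+:3][N-:7]c1ccc([N+](=O)[O-])cc1.O=[C:2]=[O:1]`. The step drawn here, read from left to right, is a loss of carbon dioxide from a 1,3,4-oxadiazol-2(3H)-one to a nitrile imine. The reactant is a five-membered ring, running O1, C8, N3, N7, C2 and back to O1, with C8-N3 drawn as a double bond. Two bonds break, C8-O1 and N7-C2, and both lie in the ring, which opens into two molecules. One is `O=[C:2]=[O:1]`, made up of C2, O1 and the former carbonyl oxygen; C2-O1, a single bond in the reactant, is a double bond here, beside the double bond from C2 to the other oxygen. The other is `C[C:8]#[N+:3][N-:7]c1ccc([N+](=O)[O-])cc1`, an open chain in which C8-N3 is a triple bond and N3 is joined to N7. N3 bears a positive formal charge and N7 a negative one; the reactant has neither charge on these atoms. The only formal charges of the reactant stand in the nitro group, on the benzene ring para to N7. One level serves throughout, B3LYP-D3(BJ)/def2-SVP, and the energies are electronic; a barrier is counted from the reactant at its lowest located minimum; a solvent model enters by single points alone, on the geometries optimised in the gas phase. This step has a barrier of 52.9 kcal/mol in the gas phase and one of 50.8 kcal/mol in a conductor-like polarizable continuum model of toluene: the change of medium shifts the barrier by -2.1 kcal/mol. Taking the 111 counted steps of the class together, this change of medium moves the barrier by -2.1 kcal/mol in the median; -2.8 kcal/mol to -1.4 kcal/mol covers eight of ten steps; this step is one of the counted; it lies within that span. Where a further step of this class comes in, the barrier in the gas phase less 2.1 kcal/mol serves as the estimate of the one in the conductor-like model of toluene; that estimate has a margin of 0.7 kcal/mol, the span's greatest distance from the median; such a margin leaves the continuum model's own error aside. For the step at hand, 52.9 kcal/mol less 2.1 kcal/mol gives 50.8 kcal/mol, the very value computed in the conductor-like model of toluene, to the tenth; the barrier in the gas phase, left as it is, lies 2.1 kcal/mol from the value computed in the conductor-like model of toluene.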